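Read the left-hand structure of `C[C@:5]1(Cl)[CH:2]=[CH:7][O:1]1>>C/[C:5](Cl)=[CH:2]\[CH:7]=[O:1]` by its substituents: a methyl group and a chlorine both stand on C5, the ring carbon bonded to O1 and C2. The step drawn here, read from left to right, is a four-electron ring opening of a 2H-oxete. The ring has four members, O1, C5, C2 and C7, and its one double bond joins C2 to C7. C2 and C7 each carry one hydrogen, and O1 carries no group at all. With the methyl group, the chlorine, O1 and C2 around it, C5 holds four different groups, and the drawing marks it as a stereocentre. O1 is bonded to C5 on one side and to C7 on the other: the oxygen stands between the carbon with the two substituents and a carbon of the double bond.

One bond breaks between the two drawings, O1-C5, and that opens the ring. No new bond appears between atoms that were apart; the three other changes are changes of order along the chain that remains. O1-C7 rises to a double bond. C2-C5 rises to a double bond. C7-C2 drops to a single bond. The right-hand structure is an open chain and an isomer of the ring, with a new aldehyde at C7 and a new carbon-carbon double bond at C5, where the methyl group and the chlorine remain and the stereocentre is gone. As drawn, the methyl group and C7 stand on the same side of that double bond, and the chlorine stands on the other side, across from C7.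

B3LYP-D3(BJ)/def2-SVP, gas phase, for energies, geometries and harmonic frequencies alike; in this class one molecule passes through the saddle point, and both barriers count from the reactant at its lowest located minimum. Added here is the change in zero-point energy, the energy that a molecule's vibrations keep even at absolute zero. The barrier goes from 20.2 kcal/mol in electronic energy to 18.9 kcal/mol with zero-point energy: by -1.3 kcal/mol. 212 reactions of the class are counted: their median correction is -1.8 kcal/mol, and four of five run from -2.0 kcal/mol to -1.3 kcal/mol. What to try on a further reaction of the class: take off 1.8 kcal/mol, allow a margin of 0.5 kcal/mol; at least four cases in five stayed inside that. What the median correction gives here, 18.4 kcal/mol, misses the computed 18.9 kcal/mol by 0.5 kcal/mol: inside the margin.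

How often such an estimate holds was counted on some computed cases of the class; for further cases it may hold less often.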